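At the transition state of this step, how long is each changing bond, and how large is the barrier?

The partners and the products are these: `C=C1CC[C@@]2(C[C@@H]1[OH:1])[C@@H](C(=O)O)CC[C@H]2C(C)C.CN(C)c1cc[n+:8]([C:6](C)=O)cc1.CC(=O)[O-:9]>>C=C1CC[C@@]2(C[C@@H]1[O:1][C:6](C)=O)[C@@H](C(=O)O)CC[C@H]2C(C)C.CC(=O)[OH:9].CN(C)c1cc[n:8]cc1`

As drawn, the step is an acyl transfer from an acyl pyridinium ion to an alcohol, with a carboxylate taking the proton.

Which bonds have to change? The new bonds are O1-C6 and H1-O9. C6-N8 and O1-H1 break.

What surrounds the reacting atoms? The substrate is a spiro compound: a six-membered ring and a five-membered ring share one carbon. The six-membered ring bears a methylene end, and the five-membered ring bears a carboxylic acid group and an isopropyl group. O1 is the hydroxyl oxygen, on the ring carbon beside the one with the methylene end. C6 is the acetyl carbon, bonded to a methyl group, a carbonyl oxygen and N8. N8 carries the formal positive charge of the pyridinium ring, and the position across that ring holds the dimethylamino group. O9 is the acetate oxygen with the formal negative charge.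

How long are the two bonds that break in the reactants? The optimised structure has C6-N8 at 1.45 Å at the path's reactant end, with O1-H1 of length 1.01 Å at the path's start.

And the two new bonds in the products? The calculation returns O1-C6 at 1.35 Å at the path's product end, with an H1-O9 length of 0.98 Å at the path's end.

What do these four distances look like at the transition state, and which oxygen stands closer to H1? The saddle point shows O1-C6 of length 2.04 Å and H1-O9 at 1.13 Å and C6-N8 at 1.52 Å and O1-H1 at 1.32 Å at the transition state.

How far has each bond changed there? Here the bond orders are Wiberg values, computed with GFN2-xTB. For the two bonds at C6, the computed structure has an O1-C6 bond order of 0.31 in the transition structure and a C6-N8 bond order of 0.84. For the two bonds at H1, it has an H1-O9 bond order of 0.53 and an O1-H1 bond order of 0.31.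

Now the energies. For these, the zero is the path's first minimum, with gas-phase electronic energy; in that minimum the molecules form one complex. Both energies and geometries were taken from a neural network potential, OrbMol v2. The potential stands in for ωB97M-V with def2-TZVPD. A small network taught on like steps at the potential's target DFT level adjusted the electronic energies and left the geometries unchanged.

How high is the climb? The step has a barrier of 9.4 kcal/mol. The barrier is counted from one arrangement and conformer of the partners, and a lower one is not ruled out.

And what is the energy balance of the step? Its balance is a -19.3 kcal/mol reaction energy from one end of the path to the other, with the products together as one complex. Zero-point energy is left out of the electronic energies, while a hydrogen moves in this step. The drawing leaves out a hydrogen bond from the former H1 to a hydroxyl oxygen, present at the end. A hydrogen bond that is not drawn joins a hydroxyl hydrogen that stays on its atom to N8 at the end. The path ends with the pyridine off the carbon, and a shallow adduct in between cannot be ruled out at the reference level.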